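`COC(=O)C[C@:4]12O[C@H:1]([CH:9]=[CH:8]1)[C:5](C(F)(F)F)=[C:3]2C(F)(F)F>>COC(=O)C[c:4]1o[cH:1][c:5](C(F)(F)F)[c:3]1C(F)(F)F.[CH:8]#[CH:9]`

`FC(F)(F)[C:5]1=[C:3](C(F)(F)F)[C@@:4]2(c3ccco3)O[C@@H:1]1[CH:9]=[CH:8]2>>FC(F)(F)[c:5]1[c:3](C(F)(F)F)[c:4](-c2ccco2)o[cH:1]1.[CH:8]#[CH:9]`

The two reactions shown share their class: either one, taken from left to right as drawn, is a retro-Diels-Alder loss of an alkyne from a 7-oxanorbornadiene to a furan.

The single change between the two structures is the group on C4: a (methoxycarbonyl)methyl group in the (methoxycarbonyl)methyl member, a 2-furyl group in the 2-furyl member. On the left-hand side of each reaction stands one bicyclic molecule. Its bridgehead carbons C4 and C1 are joined by three bridges: an oxygen atom; C3 and C5, double-bonded to each other and each bearing a trifluoromethyl group; and C8 and C9, double-bonded to each other and each bearing hydrogen. On the right-hand side stand two molecules: a furan, whose five-membered ring runs through the oxygen, C4, C3, C5 and C1, and the alkyne made up of C8 and C9. In both reactions, C4-C8 and C1-C9 are gone on the right-hand side. No pair of atoms unconnected on the left is bonded on the right. C4-C3 rises to a double bond, C5-C1 rises to a double bond, C3-C5 drops to a single bond, and C9-C8 rises to a triple bond.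

The varied group sits directly on C4, an atom whose bonds change, on both sides: at a bridgehead on the left, at a furan ring carbon next to the oxygen on the right. In the (methoxycarbonyl)methyl member a methylene carbon is bonded to C4, and the ester group lies further off. In the 2-furyl member a carbon of a separate furan ring is bonded to C4.

A reaction energy is, for both members, the difference between the separate, relaxed molecules of the two sides, left-hand side subtracted from right-hand side; reaction energies are ranked with their signs, the more negative being the lower, and not ranked at 1.0 kcal/mol or less apart; the four numbers rest on the structures optimised in the gas phase; only the medium changes; the reaction energies stay electronic and at B3LYP-D3(BJ)/def2-SVP.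

In the gas phase the (methoxycarbonyl)methyl member shows a reaction energy of 14.3 kcal/mol, the 2-furyl member one of 11.1 kcal/mol: a difference of 3.2 kcal/mol, and the 2-furyl member lies lower.

The (methoxycarbonyl)methyl member's reaction energy in a conductor-like polarizable continuum model of toluene amounts to 13.4 kcal/mol, the 2-furyl member's to 9.9 kcal/mol: the 2-furyl member is lower in reaction energy by 3.5 kcal/mol.

The difference, the 2-furyl member's reaction energy less the (methoxycarbonyl)methyl member's, is what a formal exchange would cost or give: the 2-furyl member's reaction forwards together with the (methoxycarbonyl)methyl member's backwards.

Between the gas phase and the conductor-like model of toluene the shifts in reaction energy are -0.9 kcal/mol for the (methoxycarbonyl)methyl member, -1.2 kcal/mol for the 2-furyl member; the difference reads -3.2 kcal/mol in the gas phase and -3.5 kcal/mol in the conductor-like model of toluene and so changes by 0.3 kcal/mol.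

In this class, where 202 pairs of 157 reactions are counted, signs aside, the median is 0.6 kcal/mol for a reaction energy's shift and 0.2 kcal/mol for a difference's change, and 0.4 kcal/mol bounds the change in eight pairs out of ten; a lower member can be named in the gas phase in 108 pairs: in the conductor-like model of toluene the same member is lower in 101, the other in none, and the call is too close in 7; this pair was itself counted.

For a pair of the class that was not counted, carry the difference in the gas phase over unchanged; eight times out of ten the difference in the conductor-like model of toluene lies within 0.4 kcal/mol of that; the ranking is kept in 101 of 108 ranked pairs; one reaction energy alone shifts by 0.6 kcal/mol in the median, at least double the 0.2 kcal/mol of a difference; the accuracy of the continuum model is not what these counts test.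

For this pair the rule is off by 0.3 kcal/mol, a miss within the 0.4 kcal/mol that covers eight pairs in ten; the ranking is the same both times: the 2-furyl member lies lower in the gas phase and in the conductor-like model of toluene.

How often such an estimate holds was counted on some computed cases of the class; for further cases it may hold less often.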